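`[Pd+:6]<-1([CH2:1][CH2:3]c2c(n(c(C(=O)NN3[C@H](c4ccccc4)SCCC3=O)c2)C)Br)<-[P:4](c2ccccc2)(CCC[P:5]1(c1ccccc1)c1ccccc1)c1ccccc1`

Both sides of this step carry the same frame: a palladium centre gripped by a diphosphine with a propane bridge and phenyl rings, and a pyrrole with a methyl on its nitrogen. Bromine sits on one carbon flanking that nitrogen, and a carboxamide sits on the other. The amide nitrogen is bonded to a second nitrogen, which belongs to a saturated ring holding a sulfur, a ring carbonyl and a stereocentre with a phenyl group. All of that rides along unchanged. The action lies in the arm C1-C3, which ties the pyrrole to the metal, and in H3 on C3. Here is the step: `[Pd+:6]<-1([CH2:1][CH2:3]c2c(n(c(C(=O)NN3[C@H](c4ccccc4)SCCC3=O)c2)C)Br)<-[P:4](c2ccccc2)(CCC[P:5]1(c1ccccc1)c1ccccc1)c1ccccc1>>[PdH+:6]<-1<-2(<-[CH:3](=[CH2:1]1)c1c(n(C)c(c1)C(=O)NN1C(=O)CCS[C@H]1c1ccccc1)Br)<-[P:5](CCC[P:4]2(c1ccccc1)c1ccccc1)(c1ccccc1)c1ccccc1`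

The step is the loss of a beta hydrogen from a cationic palladium alkyl to the metal. Read the metal first: the ligands of Pd6 at the start include bis(diphenylphosphino)propane. Behind the energies and geometries stands a neural network potential named OrbMol v2. The system carries one positive charge overall, and no counterion was included. As drawn, Pd6-H3 forms, and C3-H3 breaks; C3 joins Pd6 as part of the bound alkene.

The drawing leaves some matters open. Does the metal already touch the hydrogen before the step begins? At the start H3 and C3 are held by Pd6 in an agostic contact that is not drawn. Which group stands opposite which phosphorus? At the start C1 stands across Pd6 from P4, at the end the former H3 from P5; rearranged forms were not computed.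

How far has H3 travelled by the transition state? C3-H3 runs from 1.19 Å in the first minimum to 1.64 Å at the saddle point. At the transition state Pd6-H3 is 1.60 Å, in the second minimum 1.56 Å. What happens to the metal's contact with the arm as H3 crosses? Pd6-C3 is 2.32 Å in the first minimum and 2.26 Å at the saddle. Pd6-C1 comes to 2.14 Å in the transition structure, against 2.03 Å in the first minimum and 2.31 Å in the second minimum. And the arm itself, as it turns into an alkene? C1-C3 comes to 1.41 Å in the transition state, against 1.49 Å in the first minimum and 1.36 Å in the second minimum. What do the two phosphorus atoms do meanwhile? Pd6-P4 runs from 2.35 Å in the first minimum to 2.30 Å in the transition structure and to 2.25 Å in the second minimum. Pd6-P5 measures 2.33 Å at the transition state, against 2.25 Å in the first minimum and 2.39 Å in the second minimum. The angle C1-Pd6-P5 is 95° in the first minimum, 96° at the saddle and 91° in the second minimum.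

OrbMol v2 imitates ωB97M-V/def2-TZVPD; a small network taught at this level on like steps corrected the electronic energies. Now for the energies along this path. The zero is the starting minimum, in gas-phase electronic energy. Going forward, this step has a barrier that comes to 2.4 kcal/mol. A single initial conformer underlies the barrier. The second minimum sits 2.9 kcal/mol below the first. In one direction, forward or back, the barrier is near the error of the method. The electronic energies hold no zero-point energy, while a hydrogen moves in this step. The earlier and later steps of the cycle were left out.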